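Start with what is drawn. The reactant `O=C[C@@H]1[O:9][CH2:2][CH2:8]1` is a four-membered ring holding one oxygen, O9, and three carbons. O9 is bonded to C2, a methylene carbon that carries H2, and C2 is bonded to C8, the other ring methylene. C8 in turn is joined to the ring carbon that bears the formyl group, and that carbon closes the ring back to O9. The formyl group therefore sits one atom away from both O9 and C8, and it is attached to none of the atoms that react.

In the product `O=C[C@H]([O+:9]=[CH-:2])[CH3:8]` the ring is gone. C8-C2 breaks, C2-H2 breaks, and C8-H2 forms, so C8 ends as a methyl group. C2 stays attached to O9 alone and keeps a single hydrogen. It is drawn with a formal negative charge, next to a formal positive charge on O9. The three reacting atoms C2, H2 and C8 make a three-membered ring at the transition state.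

What would one expect from these drawings? The forecaster reasoned that two bonds are traded for one new bond and a divalent carbon, so the step should cost a great deal of energy. It thought that the reverse step, the insertion of that carbon into a bond of the methyl group, should need little activation, so the forward barrier was expected to lie only somewhat above the reaction energy. The forecaster inferred that a step costing this much should have a transition state close to the product. The forecaster reasoned that in a hydrogen shift between two carbons the loss of one bond and the gain of the other would be coupled, so neither should clearly precede the other. The forecaster pictured the stretching of the ring bond as the main motion up to the transition state, with the hydrogen shift expected to finish afterwards, so that the path would run in two stages through a single transition state.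

Now the path itself, from the ring toward the open chain. Two conventions are needed: what follows is electronic energy at B3LYP-D3(BJ)/def2-SVP in the gas phase wherever nothing else is named, with each barrier counted from the minimum at the reactant end of the path, and by bond order is meant the Wiberg bond order in the IAO basis, by charge the IAO charge.

Near the start of the stretch, the thing to look at is where H2 stands relative to its two carbons and how long the ring bond is. The calculation gives this geometry: 8% into the stretch of the path in which the bonds change, the electronic energy at B3LYP-D3(BJ)/def2-SVP in the gas phase stands at 69.0 kcal/mol above the minimum at the reactant end of the path; C8-H2 is 1.79 Å long (bond order 0.06), C2-H2 is 1.11 Å long (0.88), C8-C2 is 2.02 Å long (0.90).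

Next, look at the same three bonds at the top of the profile. There, 37% into that stretch the energy stands at 86.8 kcal/mol; C8-H2 is 1.31 Å long (bond order 0.43), C2-H2 is 1.29 Å long (0.50), C8-C2 is 2.10 Å long (0.56).

Where along the path is that top? According to the calculation, the transition state comes at 37% of the stretch of the path in which the bonds change. On its character: the blind forecast that the transition state would be late does not hold: judged by how far the bond changes have come, the transition state is central.

How high is the climb? The calculation gives an 86.8 kcal/mol barrier in electronic energy above the minimum at the reactant end of the path at B3LYP-D3(BJ)/def2-SVP in the gas phase. With the second functional on the same geometries it gives an 87.1 kcal/mol barrier in electronic energy above the minimum at the reactant end of the path at ωB97M-V/def2-TZVP//B3LYP-D3(BJ)/def2-SVP in the gas phase. On the height: the blind forecast of 60.0 kcal/mol for the barrier in electronic energy above the minimum at the reactant end of the path at B3LYP-D3(BJ)/def2-SVP in the gas phase came out 26.8 kcal/mol too low.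

That leaves the course of the bond changes. For the hydrogen's two bonds, C2-H2 reaches half of its change at 38% of the stretch of the path in which the bonds change, and C8-H2 reaches half of its change at 39% of that stretch. For the ring bond, C8-C2 reaches half of its change at 39% of that stretch. On the sequence: the blind forecast that the two bonds would change together along the path is left without a verdict here. On the shape of the path: the forecast that the path would run in two stages does not hold: the path has a single stage.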